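Which bonds have to be made and broken in `COC(OC)/[CH:4]=[CH:9]/[CH2:7][N:8]=[N+:1]=[N-:5]>>COC(OC)[C@H:4]([CH:9]=[CH2:7])[N:5]=[N+:1]=[N-:8]`?

The step drawn here, read from left to right, is a [3,3]-sigmatropic shift of an allylic azide (Winstein rearrangement).

N5-C4 forms and N8-C7 breaks. C7-C9 rises to a double bond, and C9-C4 drops to a single bond.

What is the reactant? It is an open chain. An acetal carbon with two methoxy groups and one hydrogen is joined to C4. C4 is doubly bonded to C9, with the two chain ends drawn trans, and C9 is joined to the methylene carbon C7. C7 carries the azide group through N8. In that group N1 is the central nitrogen, with a formal positive charge, and N5 is the terminal nitrogen, with a formal negative charge.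

What does the product look like at the reacting atoms? C4 bears four different substituents: the azide group through N5, one hydrogen, the acetal carbon and C9. It is a stereocentre, drawn with one configuration. C7 is the methylene end of the vinyl group on C4. N8 is the terminal nitrogen of the azide group and has the formal negative charge.

The zero of every barrier is the reactant at its lowest located minimum; nothing was optimised in a solvent model: the gas-phase geometries are kept, and the energy in such a model is computed on them as they are; every barrier here is an electronic energy at B3LYP-D3(BJ)/def2-SVP.

From the gas phase to a conductor-like polarizable continuum model of toluene this step's barrier goes from 24.4 kcal/mol to 23.8 kcal/mol, a shift of -0.6 kcal/mol with the change of medium.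

Taking the 140 counted steps of the class together, the barrier shifts by a median of -0.9 kcal/mol, in eight of ten steps by -1.4 kcal/mol to -0.4 kcal/mol; this step, itself counted, lies within that span.

With a further step of the class in view, take 0.9 kcal/mol off the value in the gas phase, and the result estimates that step's barrier in the conductor-like model of toluene; that estimate has a margin of 0.5 kcal/mol, the span's greatest distance from the median; that margin is on the change of medium alone; more than half of the median shift is margin here (0.5 kcal/mol of 0.9 kcal/mol): the direction carries to a further step, the size much less so.

On the present step 24.4 kcal/mol less 0.9 kcal/mol comes out at 23.5 kcal/mol, beside 23.8 kcal/mol computed in the conductor-like model of toluene; the two lie 0.3 kcal/mol apart, inside the margin; without the 0.9 kcal/mol of the rule the gap is 0.6 kcal/mol.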